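A: Start with `C[S@@:8](=[O:4])[CH2:3][CH:2]1CCCC1`. S8 carries a methyl group, the oxygen O4 and the methylene carbon C3. C3 is attached to C2, a carbon of a cyclopentane ring, and C2 bears the hydrogen H2.

B: And the products?

A: They are `C[S:8][OH:4]` and `C1CC[C:2](=[CH2:3])C1`. H2-O4 forms, H2-C2 breaks and C3-S8 breaks, while O4-S8 drops to a single bond and C2-C3 rises to a double bond that points out of the ring.

B: What would somebody say of the barrier from the drawing alone?

A: The forecaster reasoned that stretching the bond from carbon to sulfur and moving the hydrogen should both cost energy. It reasoned that the cyclic transfer would keep that cost below the cost of a path in separate steps. The forecaster thought that a hydrogen on a tertiary carbon would be given up more readily than one on a primary carbon. It also expected the ring carbons to stabilise the new double bond, although it thought that an exocyclic position on the ring would take back part of this advantage.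

B: And the reaction energy?

A: The forecaster expected the products to lie above the reactant. It argued that a strong bond from carbon to hydrogen would be exchanged for a weaker pi bond. It thought that the change at the bond between sulfur and oxygen would repay only part of the lost bond from carbon to sulfur, but it was mistaken to count that change itself as a gain: the bond weakens, and the repayment comes from the new bond from oxygen to hydrogen.

B: Fix the convention, then.

A: For what comes now, the level is ωB97M-V/def2-TZVP//B3LYP-D3(BJ)/def2-SVP in the gas phase and the energies are given in electronic energy, unless something else is named; a barrier is counted from the reactant at its lowest located minimum. The saddle point stands at a 37.4 kcal/mol barrier in electronic energy above the reactant at its lowest located minimum at ωB97M-V/def2-TZVP//B3LYP-D3(BJ)/def2-SVP in the gas phase.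

B: So, on the height: the blind forecast of 30.0 kcal/mol for the barrier in electronic energy above the reactant at its lowest located minimum at ωB97M-V/def2-TZVP//B3LYP-D3(BJ)/def2-SVP in the gas phase was 7.4 kcal/mol too low.

A: The products give a reaction energy of 16.8 kcal/mol in electronic energy between the separate, relaxed molecules of the two sides at ωB97M-V/def2-TZVP//B3LYP-D3(BJ)/def2-SVP in the gas phase. The blind forecast of 8.0 kcal/mol for the reaction energy in electronic energy between the separate, relaxed molecules of the two sides at ωB97M-V/def2-TZVP//B3LYP-D3(BJ)/def2-SVP in the gas phase was 8.8 kcal/mol too low.

B: From which other starting point can one count?

A: From the end of the path itself, which leaves a 35.7 kcal/mol barrier in electronic energy above the minimum at the reactant end of the path at ωB97M-V/def2-TZVP//B3LYP-D3(BJ)/def2-SVP in the gas phase.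

B: What do other levels say on the same geometries?

A: Side by side, on the geometries optimised at B3LYP-D3(BJ)/def2-SVP, the saddle point's and those of the minima on both sides, the barrier in electronic energy above the reactant at its lowest located minimum in the gas phase comes to 24.0 kcal/mol at B3LYP-D3(BJ)/def2-SVP, 28.4 kcal/mol at B3LYP/6-31G(d), 31.0 kcal/mol at M06-2X/6-311+G(d,p), 37.3 kcal/mol at ωB97X-D/def2-TZVP and 37.4 kcal/mol at ωB97M-V/def2-TZVP.

B: And a medium around the molecule?

A: For toluene, going from the gas phase to the SMD (solvation model based on density) continuum model of toluene at B3LYP-D3(BJ)/def2-SVP, in electronic energy, raises the barrier, counted from the reactant at its lowest located minimum, by 1.3 kcal/mol. For acetonitrile, going from the gas phase to the SMD (solvation model based on density) continuum model of acetonitrile at B3LYP-D3(BJ)/def2-SVP, in electronic energy, raises the barrier, counted from the reactant at its lowest located minimum, by 2.7 kcal/mol.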